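On seeing `Fc1ccc([N:2]=[N+:7]=[N-:6])cc1.COC(=O)OC[C:3]#[CH:4]>>COC(=O)OC[c:3]1[n:2](-c2ccc(F)cc2)[n:7][n:6][cH:4]1` the forecaster judged that the alkyne carried nothing that would activate its triple bond. As drawn, from left to right, this step is a 1,3-dipolar cycloaddition of an azide to an alkyne. Partner A is `[N-:6]=[N+:7]=[N:2]c1ccc(F)cc1`, which bears N2, N6 and N7, and partner B is `[CH:4]#[C:3]COC(=O)OC`, which bears C3 and C4. As drawn, N2 bears the fluorophenyl ring and C3 bears the methylene of the carbonate, while C4 bears a hydrogen. Two bonds form, N2-C3 and N6-C4, and they close a ring through N2, N7, N6, C4 and C3.

The forecaster thought the fluorophenyl group would change the azide orbitals only slightly. It reasoned that the two partners would have no strong pairing of frontier orbitals. It argued that bending both linear partners toward the ring would cost much energy before bonding paid it back. The forecaster inferred a value for the barrier from these points alone.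

For the forming bonds the forecaster reasoned from the two ends of each pair. It mistook N6 for the more nucleophilic end of the dipole, which in an azide is the substituted nitrogen, here N2. It judged C4 the slightly more electrophilic carbon, and it thought C4 the more open one. It reasoned that N2 and C3 each carried a substituent, so N2-C3 should be the longer bond at the transition state. It expected N6-C4 to be the shorter of the two. The forecaster concluded with a value for each distance. On the look of the transition state the forecaster pictured both distances still remote from their product values, and it pictured the reactants as already bent and pyramidalized. It concluded that the transition state should be central.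

The calculation locates a saddle point joining the two sides, with a single imaginary frequency of 435i cm-1. Along the path the bonds change in one stage. For the energies that follow, unless the sentence names something else, read every energy as electronic energy at ωB97M-V/def2-TZVP on geometries from B3LYP-D3(BJ)/def2-SVP in the gas phase and every barrier as measured from the separated molecules. Partner A has the HOMO of partner A at -6.4 eV at B3LYP-D3(BJ)/def2-SVP and the LUMO of partner A at -1.2 eV at B3LYP-D3(BJ)/def2-SVP. Partner B has the HOMO of partner B at -7.7 eV at B3LYP-D3(BJ)/def2-SVP and the LUMO of partner B at 0.3 eV at B3LYP-D3(BJ)/def2-SVP. Across the two partners, the gap from the HOMO of partner A to the LUMO of partner B at B3LYP-D3(BJ)/def2-SVP, 6.7 eV, and the gap from the HOMO of partner B to the LUMO of partner A at B3LYP-D3(BJ)/def2-SVP, 6.5 eV, are about the same. The energy of deformation enters a balance struck at the saddle point: the 20.0 kcal/mol of electronic energy to distort partner A, the 9.0 kcal/mol of electronic energy to distort partner B and the electronic interaction energy of -19.4 kcal/mol between them add up to the barrier of 9.6 kcal/mol in electronic energy above the separated molecules at B3LYP-D3(BJ)/def2-SVP in the gas phase. The reference figure for this step is a 16.5 kcal/mol barrier in electronic energy above the separated molecules at ωB97M-V/def2-TZVP//B3LYP-D3(BJ)/def2-SVP in the gas phase. The blind forecast of 24.0 kcal/mol for the barrier in electronic energy above the separated molecules at ωB97M-V/def2-TZVP//B3LYP-D3(BJ)/def2-SVP in the gas phase lies 7.5 kcal/mol over the calculated value. The step as a whole carries a -75.0 kcal/mol reaction energy in electronic energy between the separate, relaxed molecules of the two sides at ωB97M-V/def2-TZVP//B3LYP-D3(BJ)/def2-SVP in the gas phase.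

Turning to the geometry, the optimised structure has an N2-C3 distance of 2.23 Å at the transition state. The forecast of 2.25 Å for N2-C3 is 0.02 Å longer than the calculated value and counts as a hit. The other forming bond has an N6-C4 distance of 2.11 Å. The forecast of 2.15 Å for N6-C4 is 0.04 Å longer than the calculated value and counts as a hit. Both distances can be set beside the ring as it stands in the product, with an N2-C3 distance of 1.37 Å at the product end of the path and an N6-C4 distance of 1.36 Å.

For the electronic description, the bond orders are of Wiberg's kind, in the IAO basis and the charges are IAO charges, at B3LYP-D3(BJ)/def2-SVP. The saddle point carries an N2-C3 bond order of 0.25 at the transition state and an N6-C4 bond order of 0.33. Within the azide and alkyne units, the same structure has an N7-N6 bond order of 2.11 and a C3-C4 bond order of 2.53. The partners themselves hold a net charge of -0.01 e on partner A at the transition state and a net charge of 0.01 e on partner B at the transition state. Progress along the path can be stated directly: N2-C3 has made 20% of its change in bond order at the transition state, and N6-C4 has made 24% of its change in bond order. The two forming bonds have made 22% of their change in bond order on average, with a synchronicity of 0.91 at the transition state. The blind forecast that the transition state would be central does not hold: the transition state is early.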